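A: Take the bonds in `O(c1c(OC)c(OC)cc(N2[C@@H]([C@H](Oc3ccccc3)C2=O)c2cc(c(OC)c([c:3]2)OC[CH:2]=[CH2:1])N)c1)C>>c1cccc(O[C@@H]2C(N([C@@H]2c2[c:3]3[CH2:1][CH:2]COc3c(OC)c(N)c2)c2cc(OC)c(c(OC)c2)OC)=O)c1`. C1-C3 forms, and no bond breaks as drawn. C1-C2 becomes a single bond.

B: What does each of those atoms carry?

A: C3 is a ring carbon with the radical on it. One neighbour bears the oxygen of the allyl group, and the other bears the four-membered ring with its carbonyl group. C1 is the methylene carbon of the allyl group. C2 carries one hydrogen and is joined to the methylene next to that oxygen. In the product the radical stands on C2.

B: What class of step is this?

A: The drawing shows an attack of an aryl radical on an allyl group that makes a six-membered ring.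

B: Two things are open. How close are C1 and C3 at the saddle, and how far has C1-C2 stretched there?

A: The optimised structure has a C1-C3 length of 2.33 Å at the transition state and a C1-C2 distance of 1.34 Å at the transition state.

B: And what do the reactant and the product show for comparison?

A: For C1-C2 the computation shows C1-C2 at 1.32 Å at the reactant end of the path. Beside it stand a C1-C2 distance of 1.48 Å at the product end and a C1-C3 distance of 1.52 Å in the path's last minimum.

B: Now the energies. What is the barrier?

A: For the energies, gas-phase electronic energy is meant, counted from the reactant-side minimum. Both geometries and energies were computed with OrbMol v2 (a neural network potential). The step has a 7.4 kcal/mol barrier. The barrier comes from one initial conformer.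

B: And how do the two sides compare in energy?

A: This step shows a -36.4 kcal/mol reaction energy between the path's two minima. The potential imitates ωB97M-V in def2-TZVPD.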